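`CC[N+:4](=[CH2:6])[O-:5].CC(=O)[C:7]#[CH:8]`

You have an ethyl group on N4 and an acetyl group on C7 in this drawing: `CC[N+:4](=[CH2:6])[O-:5].CC(=O)[C:7]#[CH:8]>>CC[N:4]1[CH2:6][CH:8]=[C:7](C(C)=O)[O:5]1`. The step drawn here, read from left to right, is a 1,3-dipolar cycloaddition of a nitrone to an alkyne. What stands on the left? The nitrone has N4 bonded to the ethyl group, to O5 and, by a double bond, to the methylene carbon C6; N4 carries a formal plus charge and O5 a formal minus charge. Its partner is a terminal alkyne: C8 holds one hydrogen, and C7 is bonded to the carbonyl carbon of the acetyl group. And on the right? You see one neutral molecule, with a five-membered ring that runs through N4, C6, C8, C7 and O5. Which bonds are new? C6-C8 forms between the methylene carbon and the hydrogen-bearing end of the alkyne, and O5-C7 forms between the oxygen and the carbon that holds the acetyl group. Which bonds are gone? You find no atom lost from either molecule: C6-N4 drops to a single bond, and C8-C7, a triple bond on the left, is a double bond on the right. The two levels differ in how the energy is computed, not in the structures: the geometries are those of B3LYP-D3(BJ)/def2-SVP; all energies are electronic energies in the gas phase; each reaction energy is taken between the separate, relaxed molecules of the two sides. This step's reaction energy reads -54.4 kcal/mol at B3LYP-D3(BJ)/def2-SVP and -46.3 kcal/mol at B3LYP-D3(BJ)/def2-TZVP; the shift is +8.1 kcal/mol. For this class (416 counted steps), the median shift is +7.6 kcal/mol, with eight of ten between +6.4 kcal/mol and +8.9 kcal/mol; this step, one of those counted, lies inside that span. For a further step of this class, the reaction energy at B3LYP-D3(BJ)/def2-TZVP is estimated as the one at B3LYP-D3(BJ)/def2-SVP plus 7.6 kcal/mol, allowing 1.3 kcal/mol (how far that span reaches from its median); what the margin covers is the shift's spread among the counted steps, not the error of either level. Applied to this step, the rule turns -54.4 kcal/mol into -46.8 kcal/mol (plus 7.6 kcal/mol), against -46.3 kcal/mol at B3LYP-D3(BJ)/def2-TZVP, 0.5 kcal/mol away, inside the margin.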